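`CC(C)(C)O[C:4]1=[CH:2][CH2:9][C:8]1=O`

The tert-butoxy group sits on C4, the ring carbon that also carries the carbonyl carbon C8 and the double bond to C2: `CC(C)(C)O[C:4]1=[CH:2][CH2:9][C:8]1=O>>CC(C)(C)O[C:4]([CH:2]=[CH2:9])=[C:8]=O`. C9 is the ring methylene between C2 and C8. The reactant holds a four-membered ring, and the product holds no ring at all.

Reading the two sides against each other, C8-C9 breaks. C4-C2 drops to a single bond. C2-C9 rises to a double bond, and C8-C4 rises to a double bond too.

As drawn, from left to right, this step is an electrocyclic ring opening of a cyclobutenone to a vinylketene.

Note to self: one saddle point, several correct numbers for its barrier. How high is it? Which kind of energy is being quoted, and from where does the count start?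

Reference convention for everything below: unless something else is named, an energy here is an electronic energy at ωB97M-V/def2-TZVP on geometries from B3LYP-D3(BJ)/def2-SVP in the gas phase and a barrier is counted from the reactant at its lowest located minimum. On that convention the step costs a barrier of 33.6 kcal/mol at ωB97M-V/def2-TZVP//B3LYP-D3(BJ)/def2-SVP in the gas phase, in electronic energy, above the reactant at its lowest located minimum.

Now walk through the kinds of energy, one at a time. Zero-point energy is the vibrational energy that a molecule keeps even in its lowest state. With it included, the step has a barrier of 31.7 kcal/mol at ωB97M-V/def2-TZVP//B3LYP-D3(BJ)/def2-SVP in the gas phase, in electronic energy with zero-point energy, above the reactant at its lowest located minimum.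

Enthalpy is the next stop, and here the step shows a barrier of 31.8 kcal/mol at ωB97M-V/def2-TZVP//B3LYP-D3(BJ)/def2-SVP in the gas phase, in enthalpy, above the reactant at its lowest located minimum.

Free energy comes next, and the calculation puts the step at a barrier of 31.7 kcal/mol at ωB97M-V/def2-TZVP//B3LYP-D3(BJ)/def2-SVP in the gas phase, in free energy (harmonic, 1 atm), above the reactant at its lowest located minimum. Treating the low modes differently gives a barrier of 31.7 kcal/mol at ωB97M-V/def2-TZVP//B3LYP-D3(BJ)/def2-SVP in the gas phase, in free energy (low modes after Grimme, 1 atm), above the reactant at its lowest located minimum.

Then the standard state changes. The harmonic treatment now comes to a barrier of 31.7 kcal/mol at ωB97M-V/def2-TZVP//B3LYP-D3(BJ)/def2-SVP in the gas phase, in free energy (harmonic, 1 M), above the reactant at its lowest located minimum. The Grimme treatment comes to a barrier of 31.7 kcal/mol at ωB97M-V/def2-TZVP//B3LYP-D3(BJ)/def2-SVP in the gas phase, in free energy (low modes after Grimme, 1 M), above the reactant at its lowest located minimum.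

Seen as a shift, the barrier, counted from the reactant at its lowest located minimum, falls by 1.9 kcal/mol when free energy (low modes after Grimme, 1 atm) takes the place of electronic energy at B3LYP-D3(BJ)/def2-SVP in the gas phase.

Where does the count start? This step has one reactant. A second starting point gives the step a barrier of 33.6 kcal/mol at ωB97M-V/def2-TZVP//B3LYP-D3(BJ)/def2-SVP in the gas phase, in electronic energy, above the minimum at the reactant end of the path.

Where does the step lead?

The step has a reaction energy of 12.4 kcal/mol at ωB97M-V/def2-TZVP//B3LYP-D3(BJ)/def2-SVP in the gas phase, in electronic energy, between the minima at the two ends of the path.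

The step also has a reaction energy of 11.3 kcal/mol at B3LYP-D3(BJ)/def2-SVP in the gas phase, in electronic energy, between the minima at the two ends of the path.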